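In `C[C:5](c1ccccc1Cl)=[CH2:8].C[C:3](=[O:4])[O:2][OH:10]>>C[C@:5]1(c2ccccc2Cl)[CH2:8][O:10]1.C[C:3]([OH:4])=[O:2]`, the bonds C8-O10, C5-O10 and H10-O4 have to be made, and the bonds O10-H10 and O10-O2 have to be broken. The step drawn here, read from left to right, is an epoxidation of an alkene by a peracid (the Prilezhaev reaction).

What are the two molecules on the left? One is the alkene `C=C(C)c1ccccc1Cl`, a benzene ring with a chlorine atom on one ring carbon and an isopropenyl group on the neighbouring ring carbon. The other is peracetic acid, `C[C:3](=[O:4])[O:2][OH:10]`. Its carbon C3 carries a methyl group and the carbonyl oxygen O4, and it is also bonded to O2, which leads on to O10 and then to H10.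

What sits at the reacting carbons of the alkene? C5 carries a methyl group and the chlorine-bearing benzene ring, and it is double-bonded to C8. C8 is a methylene end with two hydrogens.

What does the alkene become? O10 passes from O2 to the two alkene carbons. The product is the epoxide `C[C@:5]1(c2ccccc2Cl)[CH2:8][O:10]1`, which has a three-membered ring. C5, C8 and O10 are the atoms of that ring, and C8-C5 drops to a single bond. C5 now carries four different groups and is drawn with one configuration.

What does the peracid become? H10 passes from O10 to O4. O2-C3 rises to a double bond, and C3-O4 drops to a single bond. The second product is acetic acid, `C[C:3](=[O:2])[OH:4]`, with O4 as its hydroxyl oxygen and O2 as its carbonyl oxygen.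

Electronic energies in the gas phase are used throughout; both levels are run on one set of geometries, from B3LYP-D3(BJ)/def2-SVP; a reaction energy is the difference between the separate, relaxed molecules of the two sides. This step's reaction energy reads -55.0 kcal/mol at M06-2X/def2-TZVP and -51.8 kcal/mol at ωB97M-V/def2-TZVP; that is a shift of +3.2 kcal/mol. Within the class, over 503 counted steps, shifts run from +2.5 kcal/mol to +3.8 kcal/mol in eight cases of ten, with a median of +3.1 kcal/mol; among those counted, this step lies inside that span. As to a further step of the class, the reaction energy at ωB97M-V/def2-TZVP is estimated as the one at M06-2X/def2-TZVP plus 3.1 kcal/mol; 0.7 kcal/mol is the margin (how far that span reaches from its median); what the margin covers is the shift's spread among the counted steps, not the error of either level. On this step: -55.0 kcal/mol plus 3.1 kcal/mol gives -51.9 kcal/mol, where ωB97M-V/def2-TZVP gives -51.8 kcal/mol; the difference, 0.1 kcal/mol, is inside the margin.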